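What the forecaster could see was the drawn reaction, `N[CH2:3][CH:7](O)[NH:8][CH:4]=O>>[H]/[N:8]=[CH:7]\O.N[CH2:3][CH:4]=O`, the list of bonds that change, and the level and medium of the calculation. What it could not see was any number: no geometry of the saddle point, no energy, no bond order.

The structures themselves say this. In the reactant `N[CH2:3][CH:7](O)[NH:8][CH:4]=O`, C7 carries a hydroxyl group and is bonded to both C3 and N8, and N8 carries the formyl carbon C4. In the products, C3 is bonded to C4 in `N[CH2:3][CH:4]=O`, and C7 and N8 are left joined in `[H]/[N:8]=[CH:7]\O`. Between these pictures C3-C4 forms. C7-C3 breaks, and N8-C4 breaks as well. The drawn C7-N8 bond rises to a double bond. The four reacting atoms form a ring of four atoms at the transition state.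

The forecaster reasoned that a saturated carbon shifting within so small a ring could not align its bonding lobes with both partners at once, so that the barrier should be large. It thought that the hydroxyl group on C7 would help the developing double bond only a little, and that the carbonyl group at C4 would soften the cost only slightly. The forecaster argued that bond making and bond breaking should go hand in hand in the ring, so that the transition state would be central. It expected the breaking carbon-carbon bond to be stretched beyond a normal single bond. The forecaster reasoned that the breaking amide bond should be the less stretched of the two, since it thought such bonds to be short and only partly cleaved at that stage.

Now the geometry of the calculation. The saddle point shows C3-C4 at 1.96 Å and C7-C3 at 2.25 Å and N8-C4 at 1.61 Å at the transition state. For what lies behind these lengths a convention is needed: by bond order is meant the Wiberg bond order in the IAO basis, by charge the IAO charge, at B3LYP-D3(BJ)/def2-SVP on the data set's geometries. On the two breaking bonds, the bond order of C7-C3 at the transition state, 0.26, is smaller than that of N8-C4, 0.71. On how far each bond has come: C7-C3 has made 74% of its change in bond order at the transition state, and N8-C4 has made 41% of its change in bond order. For the new bond, C3-C4 has made 51% of its change in bond order. Over the set of them, the three forming and breaking bonds have made 55% of their change in bond order on average. The calculation also gives C7-N8 with a bond order of 1.19.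

The question of height needs a convention too: barriers are counted from the reactant as the data set optimised it on its own; unless something else is named they are given in electronic energy, in the gas phase, at B3LYP-D3/TZVP. The energies are the RGD1 data set's own, at B3LYP-D3/TZVP; the set assigned the saddle point to this reaction with a trained classifier and reports no path followed from it at a DFT level; bond orders and charges are ours, at B3LYP-D3(BJ)/def2-SVP on the data set's geometries. The calculation gives a barrier of 90.7 kcal/mol in electronic energy at B3LYP-D3/TZVP in the gas phase (above the reactant as the data set optimised it on its own). For the two sides it gives a reaction energy of 31.3 kcal/mol in electronic energy at B3LYP-D3/TZVP in the gas phase (between the molecules of the two sides, each as the data set optimised it on its own). The way back has a reverse barrier of 59.4 kcal/mol in electronic energy at B3LYP-D3/TZVP in the gas phase (above the separate products, each as the data set optimised it on its own).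

The verdicts can now be set beside these results, item by item. On the height: the blind forecast of 58.0 kcal/mol for the barrier in electronic energy at B3LYP-D3/TZVP in the gas phase (above the reactant as the data set optimised it on its own) came out 32.7 kcal/mol too low. On the look of the saddle point: the blind forecast that the transition state would be central holds: the saddle point is central. On the carbon-carbon bond that breaks: the blind forecast of 2.15 Å for C7-C3 at the transition state came out 0.10 Å too short, which counts as a hit. On the amide bond: the forecast of 1.85 Å for N8-C4 came out 0.24 Å too long.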